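Question: how high is the barrier of the cycloaddition `Br[C:6]#[N+:1][O-:9].CC(=O)OC[CH:2]=[C:4](C)C>>CC(=O)OC[C@@H:2]1[C:6](Br)=[N:1][O:9][C:4]1(C)C`, and how far does the number depend on the level at which the energy is evaluated?

Answer. The bonds to be made are C6-C2, a new bond between the bromine-bearing carbon of `[O-:9][N+:1]#[C:6]Br` and the alkene carbon that carries the acetoxymethyl group, and O9-C4, a new bond between the terminal oxygen and the alkene carbon that carries two methyl groups. No bond is broken outright. The triple bond C6-N1 drops to a double bond, and the alkene bond C2-C4 of `CC(=O)OC[CH:2]=[C:4](C)C` drops to a single bond. The product `CC(=O)OC[C@@H:2]1[C:6](Br)=[N:1][O:9][C:4]1(C)C` holds a ring of five members, made up of C2, C6, N1, O9 and C4, with the bromine still on C6. At the saddle point the reacting atoms form a ring of five atoms.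

The saddle point and the minima on both sides were optimised at B3LYP-D3(BJ)/def2-SVP in the gas phase; every other level enters as a single point on those geometries. Two things are open. What barrier does each level assign to this step? By how much, and in which direction, does each differ from the geometry's own level?

As a convention, energies are given in electronic energy at B3LYP-D3(BJ)/def2-SVP in the gas phase, unless something else is named, and a barrier is counted from the separated molecules. At the geometry's own level the climb to the saddle point is a barrier in electronic energy above the separated molecules at B3LYP-D3(BJ)/def2-SVP in the gas phase that comes to 5.7 kcal/mol. With the other basis set and the dispersion term kept, the single points yield a barrier in electronic energy above the separated molecules at B3LYP-D3(BJ)/6-31G(d)//B3LYP-D3(BJ)/def2-SVP in the gas phase that comes to 3.3 kcal/mol. Next, with the dispersion term left out, the calculation finds a barrier in electronic energy above the separated molecules at B3LYP/def2-SVP//B3LYP-D3(BJ)/def2-SVP in the gas phase that comes to 14.5 kcal/mol. The remaining level assigns to the step a barrier in electronic energy above the separated molecules at B3LYP/6-31G(d)//B3LYP-D3(BJ)/def2-SVP in the gas phase that comes to 12.1 kcal/mol.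

The reaction energies come in the same order of levels. The geometry's own level has a reaction energy in electronic energy between the separate, relaxed molecules of the two sides at B3LYP-D3(BJ)/def2-SVP in the gas phase that comes to -53.1 kcal/mol. The second level returns a reaction energy in electronic energy between the separate, relaxed molecules of the two sides at B3LYP-D3(BJ)/6-31G(d)//B3LYP-D3(BJ)/def2-SVP in the gas phase that comes to -58.4 kcal/mol. For the third, the computed value is a reaction energy in electronic energy between the separate, relaxed molecules of the two sides at B3LYP/def2-SVP//B3LYP-D3(BJ)/def2-SVP in the gas phase that comes to -44.5 kcal/mol. The fourth comes out with a reaction energy in electronic energy between the separate, relaxed molecules of the two sides at B3LYP/6-31G(d)//B3LYP-D3(BJ)/def2-SVP in the gas phase that comes to -49.7 kcal/mol.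

Now the shifts of the barrier against the geometry's own level, again in that order. Going from B3LYP-D3(BJ)/def2-SVP to B3LYP-D3(BJ)/6-31G(d)//B3LYP-D3(BJ)/def2-SVP, in electronic energy in the gas phase, lowers the barrier, counted from the separated molecules, by 2.4 kcal/mol. Going from B3LYP-D3(BJ)/def2-SVP to B3LYP/def2-SVP//B3LYP-D3(BJ)/def2-SVP, in electronic energy in the gas phase, raises the barrier, counted from the separated molecules, by 8.8 kcal/mol. Going from B3LYP-D3(BJ)/def2-SVP to B3LYP/6-31G(d)//B3LYP-D3(BJ)/def2-SVP, in electronic energy in the gas phase, raises the barrier, counted from the separated molecules, by 6.4 kcal/mol.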